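`CC(=O)[CH2:1][C@H:6](c1ccccc1)[O:5][CH:9]=[O:8]>>CC(=O)/[CH:1]=[CH:6]/c1ccccc1.[O:5]=[CH:9][OH:8]`

`CC(=O)[CH2:1][C@H:6](C(F)(F)F)[O:5][CH:9]=[O:8]>>CC(=O)/[CH:1]=[CH:6]/C(F)(F)F.[O:5]=[CH:9][OH:8]`

Read from left to right, both reactions drawn here are of one class: each is an ester pyrolysis (syn elimination of an acid from a carboxylic or carbonic ester).

What stays the same in both: a methyl ketone whose alpha carbon, C1, is a methylene joined to C6, and C6 carries the oxygen O5 of a formate ester. O5 is bonded to C9, and C9 bears one hydrogen and is double-bonded to O8. In the phenyl member and the trifluoromethyl member alike, the reacting atoms C1, H1, O8, C9, O5 and C6 form a ring of six atoms in the transition state. The bond changes are shared too. H1-C1 breaks and H1-O8 forms, handing a hydrogen from C1 to the formate's carbonyl oxygen. C6-O5 breaks. C1-C6 rises to a double bond, O5-C9 rises to a double bond, and C9-O8 drops to a single bond. The one group that differs is the substituent on C6: a phenyl ring in the phenyl member, a trifluoromethyl group in the trifluoromethyl member. It sits directly on a reacting atom. Each reaction gives formic acid, built from O5, C9, O8 and H1, plus an enone with the acetyl group on C1 and the varied group on C6 trans across the new double bond.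

Both members' barriers are counted from the reactant at its lowest located minimum; all barriers here are electronic energies from one level, B3LYP-D3(BJ)/def2-SVP; two barriers that lie 1.0 kcal/mol or less apart count as too close to call; one set of geometries, from the gas phase, serves both media.

In the gas phase the barrier is 36.0 kcal/mol for the phenyl member and 41.8 kcal/mol for the trifluoromethyl member: the two lie 5.8 kcal/mol apart, and the phenyl member has the lower barrier.

The phenyl member comes to a barrier of 35.5 kcal/mol in a conductor-like polarizable continuum model of toluene, the trifluoromethyl member to one of 42.2 kcal/mol; between the two lies a gap of 6.7 kcal/mol, the phenyl member being the lower.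

The phenyl member's barrier moves by -0.5 kcal/mol from the gas phase to the conductor-like model of toluene, the trifluoromethyl member's by +0.4 kcal/mol; the gap between the two, counted as the trifluoromethyl member's barrier less the phenyl member's, changes from +5.8 kcal/mol to +6.7 kcal/mol, by 0.9 kcal/mol.

Among 195 counted pairs that 216 reactions of the class form, the same change of medium moves a barrier by 0.4 kcal/mol in the median and a pair's gap by 0.4 kcal/mol, sizes without sign; eight of ten gaps move by 0.8 kcal/mol or less; the order that is called in the gas phase, in 136 pairs, stands in the conductor-like model of toluene in 130, is turned round in none and is too close to call in 6; this pair is one of those counted.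

For a further pair of this class, the estimate of the gap in the conductor-like model of toluene is the gap in the gas phase, to within 0.8 kcal/mol in eight cases of ten; the barriers themselves move no further in this class: 0.4 kcal/mol in the median against 0.4 kcal/mol; how true the continuum model is lies outside these numbers.

The gap of this pair moves by 0.9 kcal/mol, which lies beyond the 0.8 kcal/mol that covers eight cases of ten; the pair's order holds: the phenyl member has the lower barrier in the gas phase and in the conductor-like model of toluene.

How often such an estimate holds was counted on some computed cases of the class; for further cases it may hold less often.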